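I read the step off the drawing: `CC(=O)N[CH:5]=[CH2:3].Fc1c(F)c(F)c([C:2](=[O:6])[O:7][OH:8])c(F)c1F>>CC(=O)N[C@H:5]1[CH2:3][O:8]1.Fc1c(F)c(F)c([C:2]([OH:6])=[O:7])c(F)c1F`. Three bonds have to form: C3-O8, C5-O8 and H8-O6. Two have to break: O8-H8 and O8-O7. I check where that leaves each atom. O8 ends up in a three-membered ring with C3 and C5. H8 ends up on O6. C3-C5 drops to a single bond, C2-O6 drops to a single bond, and O7-C2 rises to a double bond. C5 carries the amide nitrogen and C3 is the methylene end. The ring with its five fluorine atoms stays as drawn.

As drawn, from left to right, this step is an epoxidation of an alkene by a peracid (the Prilezhaev reaction).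

Now I fix the structures. The saddle point and the minima on both sides were optimised at B3LYP-D3(BJ)/def2-SVP. Every other level I use is a single point on those structures. Two questions stand open. How high is the barrier at the geometry's own level? What do the other levels give, and how far does each number lie from that one?

Unless something else is named, an energy here is an electronic energy at B3LYP-D3(BJ)/def2-SVP in the gas phase, and a barrier is counted from the separated molecules. For the barrier, the calculation finds a barrier in electronic energy above the separated molecules at B3LYP-D3(BJ)/def2-SVP in the gas phase that comes to 7.3 kcal/mol. The step as drawn comes with a reaction energy in electronic energy between the separate, relaxed molecules of the two sides at B3LYP-D3(BJ)/def2-SVP in the gas phase that comes to -45.7 kcal/mol.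

I take another basis set next. What does B3LYP-D3(BJ)/6-31G(d) give? Here I get a barrier in electronic energy above the separated molecules at B3LYP-D3(BJ)/6-31G(d)//B3LYP-D3(BJ)/def2-SVP in the gas phase that comes to 5.4 kcal/mol. For the two sides of the step I note a reaction energy in electronic energy between the separate, relaxed molecules of the two sides at B3LYP-D3(BJ)/6-31G(d)//B3LYP-D3(BJ)/def2-SVP in the gas phase that comes to -44.4 kcal/mol. Set against B3LYP-D3(BJ)/def2-SVP, B3LYP-D3(BJ)/6-31G(d)//B3LYP-D3(BJ)/def2-SVP lowers the barrier, counted from the separated molecules, by 1.9 kcal/mol, both in electronic energy in the gas phase.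

I keep that basis set and take another functional. What does M06-2X/6-31G(d) give? I write down a barrier in electronic energy above the separated molecules at M06-2X/6-31G(d)//B3LYP-D3(BJ)/def2-SVP in the gas phase that comes to 19.3 kcal/mol. The two sides now stand at a reaction energy in electronic energy between the separate, relaxed molecules of the two sides at M06-2X/6-31G(d)//B3LYP-D3(BJ)/def2-SVP in the gas phase that comes to -52.1 kcal/mol. Set against B3LYP-D3(BJ)/def2-SVP, M06-2X/6-31G(d)//B3LYP-D3(BJ)/def2-SVP raises the barrier, counted from the separated molecules, by 12.0 kcal/mol, both in electronic energy in the gas phase.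

One level remains, with another functional and another basis set at once. What does ωB97M-V/def2-TZVP give? The computed value is a barrier in electronic energy above the separated molecules at ωB97M-V/def2-TZVP//B3LYP-D3(BJ)/def2-SVP in the gas phase that comes to 18.0 kcal/mol. For the two sides I note a reaction energy in electronic energy between the separate, relaxed molecules of the two sides at ωB97M-V/def2-TZVP//B3LYP-D3(BJ)/def2-SVP in the gas phase that comes to -48.5 kcal/mol. Set against B3LYP-D3(BJ)/def2-SVP, ωB97M-V/def2-TZVP//B3LYP-D3(BJ)/def2-SVP raises the barrier, counted from the separated molecules, by 10.7 kcal/mol, both in electronic energy in the gas phase.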